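Three sets of bonds are up for change in one small amine, `CCN1CC1`, an aziridine with an ethyl group on nitrogen. In channel 1, written `C[CH2:5][N:8]1C[CH2:12]1>>C[CH-:5][N+:8]1=[CH:12]C1.[H][H]`, C5-H5 breaks, C12-H12 breaks and H5-H12 forms. One hydrogen comes from the methylene carbon of the ethyl group next to N8, the other from a ring carbon, and the product side holds dihydrogen beside `C[CH-:5][N+:8]1=[CH:12]C1`, drawn with a carbanion at C5 and a positive nitrogen.

Channel 3, written `C1[N:8]([CH2:5][CH3:7])[CH2:11]1>>[CH2:7]=[CH2:5].[H][H].C1[N:8]=[CH:11]1`, also gives dihydrogen, but the hydrogen on the ethyl side comes from the methyl carbon. C7-H7 breaks, C11-H11 breaks, C5-N8 breaks and H7-H11 forms. C7-C5 rises to a double bond, and N8-C11 rises to a double bond as well. The product side holds ethene, dihydrogen and `C1=NC1`. The reacting atoms form a ring of six atoms at the transition state.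

Channel 2, written `CC[N:8]1C[CH2:12]1>>CC[NH+:8]1C[CH-:12]1`, is a hydrogen shift within the three-membered ring. C12-H12 breaks and N8-H12 forms, and the single product `CC[NH+]1[CH-]C1` is drawn with a positive nitrogen next to a carbanion.

What is open? How far has each bond come at its saddle point? Do the bonds of one channel change evenly? How high is each barrier, and how do the product sides compare in energy?

A word on the measure used for the bonds: the bond orders are of Wiberg's kind, in the IAO basis, at B3LYP-D3(BJ)/def2-SVP on the data set's geometries.

For channel 1, C5-H5 stands at 77% of its change in bond order at the transition state of channel 1, C12-H12 stands at 70% of its change in bond order, and H5-H12 stands at 69% of its change in bond order. On the ring hydrogen and the new bond, at the transition state of channel 1, C12-H12 and H5-H12 are about equally far along. As an overall figure, on average the three forming and breaking bonds stand at 72% of their change in bond order at the transition state of channel 1, and the calculation gives a synchronicity of 0.97 at the transition state of channel 1.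

For channel 3, C7-H7 stands at 69% of its change in bond order at the transition state of channel 3, C5-N8 stands at 69% of its change in bond order, and C11-H11 stands at 68% of its change in bond order. On these three breaking bonds, C7-H7, C5-N8 and C11-H11 are about equally far along at the transition state of channel 3. For the new bond between the two hydrogens, H7-H11 stands at 58% of its change in bond order at the transition state of channel 3. Across the set, on average the four forming and breaking bonds stand at 66% of their change in bond order, and the evenness comes out as a synchronicity of 0.96 at the transition state of channel 3.

For channel 2, with only two bonds to ask about, N8-H12 stands at 61% of its change in bond order at the transition state of channel 2, and C12-H12 stands at 65% of its change in bond order. Here on average the two forming and breaking bonds stand at 63% of their change in bond order, and the computed structure has a synchronicity of 0.97 at the transition state of channel 2.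

On where the saddle points stand between the two sides: the transition state is late in all three channels.

Now the energies, and the convention comes with them: the level is ωB97X-D3/def2-TZVP in the gas phase and the energies are given in electronic energy, unless something else is named; a barrier is counted from the reactant as the data set optimised it. The energies at ωB97X-D3/def2-TZVP are those of the data set of Grambow, Pattanaik and Green; the set checked for each saddle point that the motion of the imaginary mode fits the bonds that change and reports no path followed down from any of them; bond orders, charges and any energy named at B3LYP-D3(BJ)/def2-SVP are ours, on the data set's geometries.

The three barriers, all counted for the same amine, come out as follows, in rising order of the barrier in electronic energy at ωB97X-D3/def2-TZVP in the gas phase (above the reactant as the data set optimised it): channel 2, 69.2 kcal/mol; channel 1, 89.8 kcal/mol; channel 3, 99.1 kcal/mol. The spread is a range of 29.9 kcal/mol between the smallest and the largest value of the barrier in electronic energy at ωB97X-D3/def2-TZVP in the gas phase (above the reactant as the data set optimised it) in the series.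

How do the product sides stand? The computed values are, in rising order of the reaction energy in electronic energy at ωB97X-D3/def2-TZVP in the gas phase (between the two sides as the data set optimised them): channel 2, 51.8 kcal/mol; channel 3, 67.6 kcal/mol; channel 1, 77.9 kcal/mol.

What can be said of the outcome? For the hydrogen shift and the loss of dihydrogen from C5 and C12, the barrier in electronic energy at ωB97X-D3/def2-TZVP in the gas phase (above the reactant as the data set optimised it) of channel 2 lies 20.6 kcal/mol below that of channel 1. For the hydrogen shift and the six-atom fragmentation, the barrier in electronic energy at ωB97X-D3/def2-TZVP in the gas phase (above the reactant as the data set optimised it) of channel 3 lies 29.9 kcal/mol above that of channel 2. No winner is named among these channels: the data set holds further channels from this reactant that are not told here.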